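`CC[C:4](=[O:5])/[C:2](F)=[C:9](/C)[O:8][SiH:6](C)C`

O5-Si6 forms and O8-Si6 breaks: in `CC[C:4](=[O:5])/[C:2](F)=[C:9](/C)[O:8][SiH:6](C)C` the silicon atom Si6 is bonded to O8, and in `CC/[C:4]([O:5][SiH:6](C)C)=[C:2](\F)[C:9](C)=[O:8]` it is bonded to O5. The chain of atoms between the two oxygens is rewritten in the same step. C4-C2 rises to a double bond and C9-O8 rises to a double bond, while O5-C4 drops to a single bond and C2-C9 drops to a single bond. The fluorine stays on C2, the ethyl group on C4 and the methyl group on C9. The step drawn here, read from left to right, is a 1,5-shift of a silyl group between the two oxygens of a silyl enol ether of a 1,3-dicarbonyl compound.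

The saddle point and the minima on both sides were optimised at B3LYP-D3(BJ)/def2-SVP in the gas phase, and each further level named here is a single point on those structures. Three questions stand open. How high is the barrier at each level? What sign does the reaction energy take at each level? How far does the barrier at each further level lie from the barrier at the level of the geometry?

Barriers are counted from the reactant at its lowest located minimum; unless something else is named they are given in electronic energy, in the gas phase, at B3LYP-D3(BJ)/def2-SVP. For the structures as optimised, the calculation gives a barrier of 9.6 kcal/mol in electronic energy above the reactant at its lowest located minimum at B3LYP-D3(BJ)/def2-SVP in the gas phase. The overall change carries a reaction energy of 0.3 kcal/mol in electronic energy between the separate, relaxed molecules of the two sides at B3LYP-D3(BJ)/def2-SVP in the gas phase.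

Next stands a level that keeps the functional of the geometry's level and takes another basis set. On those geometries the step has a barrier of 9.2 kcal/mol in electronic energy above the reactant at its lowest located minimum at B3LYP-D3(BJ)/6-31G(d)//B3LYP-D3(BJ)/def2-SVP in the gas phase. The overall change comes to a reaction energy of 0.1 kcal/mol in electronic energy between the separate, relaxed molecules of the two sides at B3LYP-D3(BJ)/6-31G(d)//B3LYP-D3(BJ)/def2-SVP in the gas phase. Going from B3LYP-D3(BJ)/def2-SVP to B3LYP-D3(BJ)/6-31G(d)//B3LYP-D3(BJ)/def2-SVP, in electronic energy in the gas phase, moves the barrier, counted from the reactant at its lowest located minimum, by 0.3 kcal/mol, which counts as about the same.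

Another functional and another basis set enter next. On the same geometries the step has a barrier of 12.4 kcal/mol in electronic energy above the reactant at its lowest located minimum at M06-2X/6-311+G(d,p)//B3LYP-D3(BJ)/def2-SVP in the gas phase. For the overall change there is a reaction energy of -0.1 kcal/mol in electronic energy between the separate, relaxed molecules of the two sides at M06-2X/6-311+G(d,p)//B3LYP-D3(BJ)/def2-SVP in the gas phase. Going from B3LYP-D3(BJ)/def2-SVP to M06-2X/6-311+G(d,p)//B3LYP-D3(BJ)/def2-SVP, in electronic energy in the gas phase, raises the barrier, counted from the reactant at its lowest located minimum, by 2.8 kcal/mol.

The remaining level has a further functional and the basis set of the level just before it. On those geometries, once again, the step has a barrier of 11.3 kcal/mol in electronic energy above the reactant at its lowest located minimum at ωB97X-D/6-311+G(d,p)//B3LYP-D3(BJ)/def2-SVP in the gas phase. The overall change stands at a reaction energy of -0.3 kcal/mol in electronic energy between the separate, relaxed molecules of the two sides at ωB97X-D/6-311+G(d,p)//B3LYP-D3(BJ)/def2-SVP in the gas phase. Going from B3LYP-D3(BJ)/def2-SVP to ωB97X-D/6-311+G(d,p)//B3LYP-D3(BJ)/def2-SVP, in electronic energy in the gas phase, raises the barrier, counted from the reactant at its lowest located minimum, by 1.8 kcal/mol.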